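`C/[CH:9]=[CH:1]/[CH:2]=[CH2:4].c1coc([CH:6]=[O:5])n1`

Notes to self on this step, starting from the drawing. C9 carries a methyl group, and C4, at the other end of the diene, is a terminal methylene. C6 is the aldehyde carbon, double-bonded to O5, and it carries an oxazole ring, attached through the ring carbon between oxygen and nitrogen.

`C/[CH:9]=[CH:1]/[CH:2]=[CH2:4].c1coc([CH:6]=[O:5])n1>>C[C@@H:9]1[CH:1]=[CH:2][CH2:4][C@@H:6](c2ncco2)[O:5]1`

The step drawn here, read from left to right, is a hetero-Diels-Alder reaction of a diene with a heterodienophile.

Reading across the arrow, C4-C6 forms and C9-O5 forms. C6-O5 drops to a single bond, C4-C2 and C1-C9 drop to single bonds, and C2-C1 rises to a double bond. The product ring holds six atoms: O5, C9, C1, C2, C4 and C6. The transition state here is the exo one, with its reacting atoms in a ring of six atoms.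

The forecaster reasoned that the oxazole ring would make the aldehyde a better partner than a plain alkyl aldehyde. The forecaster judged that the strong carbonyl pi bond would still make the climb harder than for an all-carbon partner. That same pi bond, plus the conjugation with the ring that the aldehyde gives up, should leave the reaction less downhill than a carbon case.

How high, then? One saddle point has several honest numbers, and the convention needs fixing. For what comes next, unless something else is named, an energy here is an electronic energy at ωB97M-V/def2-TZVP on geometries from B3LYP-D3(BJ)/def2-SVP in the gas phase and a barrier is counted from the separated molecules. The calculation gives a barrier of 21.2 kcal/mol in electronic energy above the separated molecules at ωB97M-V/def2-TZVP//B3LYP-D3(BJ)/def2-SVP in the gas phase. The blind forecast of 22.0 kcal/mol for the barrier in electronic energy above the separated molecules at ωB97M-V/def2-TZVP//B3LYP-D3(BJ)/def2-SVP in the gas phase turned out 0.8 kcal/mol too high, which counts as a hit.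

Now the kinds of energy, starting from that bare electronic number. Zero-point energy enters with a barrier of 23.1 kcal/mol in electronic energy with zero-point energy above the separated molecules at ωB97M-V/def2-TZVP//B3LYP-D3(BJ)/def2-SVP in the gas phase. Then enthalpy, with a barrier of 22.2 kcal/mol in enthalpy above the separated molecules at ωB97M-V/def2-TZVP//B3LYP-D3(BJ)/def2-SVP in the gas phase.

The free energy of activation is the gap in free energy between the saddle point and the starting molecules, the quantity that enters a rate expression.

The harmonic treatment has a barrier of 36.2 kcal/mol in free energy (harmonic, 1 atm) above the separated molecules at ωB97M-V/def2-TZVP//B3LYP-D3(BJ)/def2-SVP in the gas phase. Giving the low modes their own treatment yields a barrier of 36.9 kcal/mol in free energy (low modes after Grimme, 1 atm) above the separated molecules at ωB97M-V/def2-TZVP//B3LYP-D3(BJ)/def2-SVP in the gas phase. Changing the standard state brings a barrier of 34.4 kcal/mol in free energy (harmonic, 1 M) above the separated molecules at ωB97M-V/def2-TZVP//B3LYP-D3(BJ)/def2-SVP in the gas phase, and with both changes there is a barrier of 35.0 kcal/mol in free energy (low modes after Grimme, 1 M) above the separated molecules at ωB97M-V/def2-TZVP//B3LYP-D3(BJ)/def2-SVP in the gas phase.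

Next, the same geometries at other levels. The barrier in electronic energy above the separated molecules in the gas phase, always with the saddle point and the minima on both sides as optimised at B3LYP-D3(BJ)/def2-SVP, comes to 16.2 kcal/mol at B3LYP-D3(BJ)/def2-SVP, 24.4 kcal/mol at B3LYP/6-31G(d), 18.2 kcal/mol at M06-2X/6-31G(d), 14.3 kcal/mol at PBE0-D3(BJ)/def2-SVP and 21.2 kcal/mol at ωB97M-V/def2-TZVP. Taking the comparisons singly, set against B3LYP-D3(BJ)/def2-SVP, B3LYP/6-31G(d)//B3LYP-D3(BJ)/def2-SVP raises the barrier, counted from the separated molecules, by 8.2 kcal/mol; both barriers are in electronic energy in the gas phase. The next one: set against B3LYP-D3(BJ)/def2-SVP, M06-2X/6-31G(d)//B3LYP-D3(BJ)/def2-SVP raises the barrier, counted from the separated molecules, by 2.0 kcal/mol; both barriers are in electronic energy in the gas phase. And the last: set against B3LYP-D3(BJ)/def2-SVP, PBE0-D3(BJ)/def2-SVP//B3LYP-D3(BJ)/def2-SVP lowers the barrier, counted from the separated molecules, by 1.9 kcal/mol; both barriers are in electronic energy in the gas phase.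

Solvent comes at the end of the list, with two continuum models for each of two media. At B3LYP-D3(BJ)/def2-SVP, in electronic energy, a conductor-like polarizable continuum model of acetonitrile in place of the gas phase raises the barrier, counted from the separated molecules, by 1.2 kcal/mol. At B3LYP-D3(BJ)/def2-SVP, in electronic energy, the SMD (solvation model based on density) continuum model of acetonitrile in place of the gas phase moves the barrier, counted from the separated molecules, by 1.0 kcal/mol: the two values count as about the same. At B3LYP-D3(BJ)/def2-SVP, in electronic energy, a conductor-like polarizable continuum model of toluene in place of the gas phase moves the barrier, counted from the separated molecules, by 0.7 kcal/mol: the two values count as about the same. At B3LYP-D3(BJ)/def2-SVP, in electronic energy, the SMD (solvation model based on density) continuum model of toluene in place of the gas phase moves the barrier, counted from the separated molecules, by 0.8 kcal/mol: the two values count as about the same.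

Last, where the step leads. The path ends with a reaction energy that comes to -28.3 kcal/mol in electronic energy between the minima at the two ends of the path at ωB97M-V/def2-TZVP//B3LYP-D3(BJ)/def2-SVP in the gas phase. The geometry's own level has a reaction energy that comes to -23.6 kcal/mol in electronic energy between the minima at the two ends of the path at B3LYP-D3(BJ)/def2-SVP in the gas phase. The separate molecules give a reaction energy that comes to -29.3 kcal/mol in electronic energy between the separate, relaxed molecules of the two sides at ωB97M-V/def2-TZVP//B3LYP-D3(BJ)/def2-SVP in the gas phase. The blind forecast of -17.0 kcal/mol for the reaction energy in electronic energy between the separate, relaxed molecules of the two sides at ωB97M-V/def2-TZVP//B3LYP-D3(BJ)/def2-SVP in the gas phase turned out 12.3 kcal/mol too high.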